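`C[N+:2](C)([O-:9])[CH2:5]/[CH:6]=[CH:1]/c1ccccc1Cl`

Of the bonds C1-O9 and C5-N2 in `C[N+:2](C)([O-:9])[CH2:5]/[CH:6]=[CH:1]/c1ccccc1Cl>>C[N:2](C)[O:9][C@H:1](c1ccccc1Cl)[CH:6]=[CH2:5]`, which has to be made and which has to be broken? The step drawn here, read from left to right, is a [2,3]-Meisenheimer rearrangement of an allylic amine oxide. You make C1-O9 and you break C5-N2. What is the starting molecule? It is an amine oxide: N2 carries the formal positive charge and has four neighbours, namely two methyl groups, the methylene carbon C5 and O9, which carries the formal negative charge. What lies between the two reacting ends? C5 is joined to C6, and C6 is joined by a trans double bond to C1. C1 carries one hydrogen and a benzene ring with a chlorine ortho to the chain. Now read the right-hand side. C1-C6 drops to a single bond, and C6-C5 rises to a double bond, which makes C5 the methylene end of a terminal vinyl group. In the product, neither N2 nor O9 has a formal charge. And what sits at C1 there? You find four different partners: hydrogen, the chlorinated ring, O9 and C6. C1 is a stereocentre, drawn as one enantiomer. Each barrier stands above the reactant at its lowest located minimum; a solvent model enters by single points alone, on the geometries optimised in the gas phase; the level is B3LYP-D3(BJ)/def2-SVP throughout, and the kind of energy is electronic. This step has a barrier of 8.6 kcal/mol in the gas phase and one of 11.8 kcal/mol in a conductor-like polarizable continuum model of toluene, a shift of +3.2 kcal/mol with the change of medium. Across the 45 steps counted in this class, eight of ten shifts lie from +1.0 kcal/mol to +3.2 kcal/mol, around a median of +2.4 kcal/mol; this step belongs to those counted and lies at the upper edge of that span. For a further step that belongs to this class, the estimate of the barrier in the conductor-like model of toluene is the value in the gas phase plus 2.4 kcal/mol, in most cases within 1.4 kcal/mol, the farthest that the span runs from its median; the margin is as wide as the shift scatters in the class and says nothing of a model's accuracy; with 1.4 kcal/mol of margin on 2.4 kcal/mol, eight cases of ten share the sign of the shift, while its size runs from +1.0 kcal/mol to +3.2 kcal/mol. Carried out on this step, the rule gives 8.6 kcal/mol plus 2.4 kcal/mol, that is 11.0 kcal/mol; in the conductor-like model of toluene the calculation finds 11.8 kcal/mol; the two lie 0.8 kcal/mol apart, inside the margin; the barrier in the gas phase, left as it is, lies 3.2 kcal/mol from the value computed in the conductor-like model of toluene.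

How often such an estimate holds was counted on some computed cases of the class; for further cases it may hold less often.

On the same geometries the more reliable ωB97M-V/def2-TZVP gives this step a gas-phase barrier of 20.5 kcal/mol.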